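The forecaster pictured a single ring closure on seeing the two structures, with the four-carbon chain of one molecule expected to wrap onto the double bond of the other. As drawn, the two reactants are `[CH2:9]=[CH:8]/[CH:3]=[CH:7]/Br` and `[CH2:6]=[CH:1]C=O`, and the product is `O=C[C@H:1]1[CH2:9][CH:8]=[CH:3][C@@H:7](Br)[CH2:6]1`, a six-membered carbon ring that carries a bromine atom and an aldehyde group. To name the two sides, partner A is `[CH2:9]=[CH:8]/[CH:3]=[CH:7]/Br`, which bears C3, C7, C8 and C9, and partner B is `[CH2:6]=[CH:1]C=O`, which bears C1 and C6.

Which bonds have to change can be read off the drawings. C9-C1 forms and C7-C6 forms. C8-C3 rises to a double bond. C9-C8 drops to a single bond, C3-C7 drops to a single bond, and C1-C6 drops to a single bond. The bromine stands on C7, and the aldehyde group stands on C1.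

How high should the barrier be? The forecaster reasoned that the aldehyde group would make the alkene the receiving side and the bromodiene the giving side. It reasoned further that the unsubstituted end of the chain would be the better giver and that the alkene carbon remote from the aldehyde would be the better receiver. In the product these two atoms are not joined to each other. The forecaster concluded that the polar preference would be partly frustrated, and it expected a barrier somewhat above that of the simplest diene with the same alkene.

How long should the two new bonds be at the saddle point? The forecaster thought that two influences would pull against each other in each bond. The bromine-bearing end was expected to hang back while its partner carbon should press forward. The free end of the chain was expected to press forward while the carbon next to the aldehyde should hang back. The forecaster judged that the pull of the receiving carbon would be the stronger influence, so it expected the bond at the bromine-bearing end to be the shorter of the two by a small margin.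

Where on the way from reactants to product should the saddle point lie? The forecaster pictured both partial bonds as still long, and it guessed a central transition state.

Now the calculation, beginning with geometry. The reacting atoms form a ring of six atoms in an endo arrangement, with the aldehyde's carbonyl group s-cis to the C1-C6 double bond, and the optimised saddle point has a single imaginary frequency of 445i cm-1. In that structure one finds C9-C1 measuring 2.44 Å at the transition state. The forecast of 2.30 Å for C9-C1 was 0.14 Å too short, which counts as a hit.

The other new bond is the one at the bromine-bearing carbon. The same structure has C7-C6 measuring 2.11 Å. For this distance, the forecast of 2.20 Å for C7-C6 was 0.09 Å too long, which counts as a hit.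

What does the climb cost? A word on conventions is needed at this point: the level is ωB97M-V/def2-TZVP//B3LYP-D3(BJ)/def2-SVP in the gas phase and the energies are given in electronic energy, unless something else is named; a barrier is counted from the separated molecules. The computed energies yield a barrier of 17.4 kcal/mol in electronic energy above the separated molecules at ωB97M-V/def2-TZVP//B3LYP-D3(BJ)/def2-SVP in the gas phase. On the height of the climb, the blind forecast of 17.5 kcal/mol for the barrier in electronic energy above the separated molecules at ωB97M-V/def2-TZVP//B3LYP-D3(BJ)/def2-SVP in the gas phase was 0.1 kcal/mol too high, which counts as a hit.

How far have the bonds come at the top? Here too a convention applies: the bond orders are of Wiberg's kind, in the IAO basis and the charges are IAO charges, at B3LYP-D3(BJ)/def2-SVP. Bond by bond, C9-C1 stands at 26% of its change in bond order at the transition state, and C7-C6 stands at 42% of its change in bond order. Over the pair, on average the two forming bonds stand at 34% of their change in bond order. As to the place of the saddle point on the path, the blind forecast that the transition state would be central does not hold: the saddle point is early.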